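`Cc1c(C(=O)/C=C/c2ccc(Cl)cc2)c(-c2ccc(Cl)cc2)c(C(=O)/C=C/c2ccc(Cl)cc2)c(OC[CH:7]=[CH2:9])[c:8]1`

The reactant carries its open valence on the ring carbon C8, which lies between the carbon bearing the methyl group and the carbon bearing the allyloxy oxygen. The other three positions of this benzene ring hold two unsaturated ketone side chains, each ending in a chlorophenyl ring, and a chlorophenyl ring between them. In the allyl group, the oxygen is joined through a methylene to C7, and C7 is double-bonded to the terminal methylene carbon C9. The reaction as drawn is `Cc1c(C(=O)/C=C/c2ccc(Cl)cc2)c(-c2ccc(Cl)cc2)c(C(=O)/C=C/c2ccc(Cl)cc2)c(OC[CH:7]=[CH2:9])[c:8]1>>Cc1c(C(=O)/C=C/c2ccc(Cl)cc2)c(-c2ccc(Cl)cc2)c(C(=O)/C=C/c2ccc(Cl)cc2)c2[c:8]1[CH2:9][CH:7]CO2`. The drawing shows a closure of a six-membered ring by an aryl radical on an allyl group. C9 reaches C8 through a chain of C7, the methylene, the oxygen and the ring carbon next to C8, so the new ring contains all of these atoms. The new bond is C9-C8, and C9-C7 becomes a single bond, which places the open valence on C7 in the product. How close are C9 and C8 at the transition state? How much has C9-C7 changed there? The transition state has C9-C8 measuring 2.31 Å at the saddle point, with a C9-C7 separation of 1.35 Å at the transition state. For comparison, the optimised structures give C9-C7 measuring 1.32 Å at the reactant end and C9-C7 at 1.48 Å at the end of the path. The new ring in the product carries C9-C8 at 1.51 Å in the path's last minimum. How high does the barrier lie, and where does the step come to rest in energy? For the energies, gas-phase free energy (1 atm, 298 K, Grimme's treatment of low modes) is meant, measured from the path's first minimum. Both geometries and energies come from the neural network potential OrbMol v2. The climb comes out as a 7.9 kcal/mol barrier. The step closes with a -35.8 kcal/mol reaction energy between the two end minima. The barrier comes from one initial conformer. The potential approximates ωB97M-V with def2-TZVPD.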